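`F/[CH:3]=[CH:4]/[CH:7]=[CH2:1].C[C:9](C=O)=[CH2:6]`

Six reacting atoms form the ring at the saddle point of this step: C1, C7, C4, C3, C6 and C9. As drawn, the step reads `F/[CH:3]=[CH:4]/[CH:7]=[CH2:1].C[C:9](C=O)=[CH2:6]>>C[C@@:9]1(C=O)[CH2:1][CH:7]=[CH:4][C@H:3](F)[CH2:6]1`. C3 carries the fluorine, and C9 carries the methyl and formyl groups. Two bonds form, C1-C9 and C3-C6. C7-C4 rises to a double bond, while C1-C7, C4-C3 and C9-C6 each drop to a single bond. As drawn, from left to right, this step is a Diels-Alder reaction.

Where do the structures behind the energies come from? The saddle point and the minima on both sides were optimised at B3LYP-D3(BJ)/def2-SVP, and the optimised saddle point is endo, with the formyl carbonyl s-cis to the reacting C9-C6 double bond. Every other level in this text is a single point on those geometries.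

How high is the barrier at the level of the geometries, and what does the whole step release? The setting, unless another is named: electronic energy, B3LYP-D3(BJ)/def2-SVP, the gas phase, with a barrier measured from the separated molecules. The calculation gives a 12.9 kcal/mol barrier at B3LYP-D3(BJ)/def2-SVP in the gas phase, in electronic energy, above the separated molecules. Ring closure to `C[C@@]1(C=O)CC=C[C@H](F)C1` comes with a -42.4 kcal/mol reaction energy at B3LYP-D3(BJ)/def2-SVP in the gas phase, in electronic energy, between the separate, relaxed molecules of the two sides.

What comes out at B3LYP/def2-SVP, the first of the single points? Here the saddle point lies at a 22.5 kcal/mol barrier at B3LYP/def2-SVP//B3LYP-D3(BJ)/def2-SVP in the gas phase, in electronic energy, above the separated molecules. For the step as a whole there is a -33.8 kcal/mol reaction energy at B3LYP/def2-SVP//B3LYP-D3(BJ)/def2-SVP in the gas phase, in electronic energy, between the separate, relaxed molecules of the two sides. At B3LYP-D3(BJ)/def2-SVP, in electronic energy, the D3(BJ) dispersion term lowers the barrier, counted from the separated molecules, by 9.6 kcal/mol.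

The next question concerns M06-2X/6-31G(d): what are its two energies? On those geometries the calculation yields a 15.1 kcal/mol barrier at M06-2X/6-31G(d)//B3LYP-D3(BJ)/def2-SVP in the gas phase, in electronic energy, above the separated molecules. Ring closure comes with a -48.7 kcal/mol reaction energy at M06-2X/6-31G(d)//B3LYP-D3(BJ)/def2-SVP in the gas phase, in electronic energy, between the separate, relaxed molecules of the two sides. With B3LYP-D3(BJ)/def2-SVP as the reference, M06-2X/6-31G(d)//B3LYP-D3(BJ)/def2-SVP gives a barrier, counted from the separated molecules, that is 2.2 kcal/mol higher, in electronic energy in the gas phase.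

And with the basis set changed, at M06-2X/def2-TZVP? The same saddle point now stands at an 18.9 kcal/mol barrier at M06-2X/def2-TZVP//B3LYP-D3(BJ)/def2-SVP in the gas phase, in electronic energy, above the separated molecules. The step as a whole comes to a -42.2 kcal/mol reaction energy at M06-2X/def2-TZVP//B3LYP-D3(BJ)/def2-SVP in the gas phase, in electronic energy, between the separate, relaxed molecules of the two sides. With B3LYP-D3(BJ)/def2-SVP as the reference, M06-2X/def2-TZVP//B3LYP-D3(BJ)/def2-SVP gives a barrier, counted from the separated molecules, that is 6.0 kcal/mol higher, in electronic energy in the gas phase.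

One level remains open, PBE0-D3(BJ)/def2-TZVP: what does it give for the same structures? On the same geometries there is a 14.4 kcal/mol barrier at PBE0-D3(BJ)/def2-TZVP//B3LYP-D3(BJ)/def2-SVP in the gas phase, in electronic energy, above the separated molecules. Ring closure here comes with a -45.5 kcal/mol reaction energy at PBE0-D3(BJ)/def2-TZVP//B3LYP-D3(BJ)/def2-SVP in the gas phase, in electronic energy, between the separate, relaxed molecules of the two sides. With B3LYP-D3(BJ)/def2-SVP as the reference, PBE0-D3(BJ)/def2-TZVP//B3LYP-D3(BJ)/def2-SVP gives a barrier, counted from the separated molecules, that is 1.5 kcal/mol higher, in electronic energy in the gas phase.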